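`[CH:2]#[N+:4][S-:5].C[C:3](C)=[CH:6]c1ncco1>>C[C:3]1(C)[CH:2]=[N:4][S:5][C@@H:6]1c1ncco1`

`[CH:2]#[N+:4][S-:5].C[C:3](C)=[CH:6]C=O>>C[C:3]1(C)[CH:2]=[N:4][S:5][C@@H:6]1C=O`

Read from left to right, both reactions drawn here are of one class: each is a 1,3-dipolar cycloaddition of a nitrile sulfide to an alkene.

One group is changed between the two: on C6 the oxazol-2-yl member carries an oxazol-2-yl ring, a five-membered ring holding oxygen and nitrogen and joined to C6 through the ring carbon between those two atoms, while the formyl member carries a formyl group, a carbon bearing one hydrogen and a double bond to oxygen. C6 is itself a reacting atom, one that gains a bond. The rest of the drawings is shared. The nitrile sulfide is the same molecule in both members: C2 bears one hydrogen and a triple bond to N4, N4 has a formal plus charge, and S5, on N4, has a formal minus charge. In the alkene, C3 bears two methyl groups and a double bond to C6, and C6 holds one hydrogen besides the changed group. Two bonds form in each member: C2-C3 and S5-C6. No bond is drawn as breaking outright. C3-C6 drops to a single bond; C2-N4, triple as drawn in the nitrile sulfide, is a double bond in the product. Each product is a neutral five-membered ring of C3, C2, N4, S5 and C6, with both methyl groups on C3. C6 is a stereocentre there, and the changed group stands outside the ring.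

Gaps of 1.0 kcal/mol or less are left uncalled; both members' barriers are counted from the separated molecules; all barriers here are electronic energies from one level, B3LYP-D3(BJ)/def2-SVP; each structure is the one optimised in the gas phase, with the solvent model added by a single-point calculation.

For the oxazol-2-yl member the barrier in the gas phase is 5.7 kcal/mol, for the formyl member it is 4.2 kcal/mol; the formyl member's is the lower by 1.5 kcal/mol.

The barriers in a conductor-like polarizable continuum model of toluene are 7.0 kcal/mol for the oxazol-2-yl member and 5.4 kcal/mol for the formyl member: the two lie 1.6 kcal/mol apart, and the formyl member has the lower barrier.

Going from the gas phase to the conductor-like model of toluene, the barrier of the oxazol-2-yl member moves by +1.3 kcal/mol, that of the formyl member by +1.2 kcal/mol; taken as the formyl member's barrier less the oxazol-2-yl member's, the gap is -1.5 kcal/mol in the gas phase and -1.6 kcal/mol in the conductor-like model of toluene, a move of 0.1 kcal/mol.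

Across 522 counted pairs of 364 reactions in this class, the median size of a barrier's move is 1.5 kcal/mol, that of a gap's move 0.3 kcal/mol; 0.6 kcal/mol or less is the move of eight gaps in ten; among the 284 pairs with a called gap in the gas phase the order is the same in the conductor-like model of toluene for 258, the other way round for none and too close to call for 26; the count takes in this pair too.

For a further pair of this class, the gap in the gas phase stands for the gap in the conductor-like model of toluene, give or take 0.6 kcal/mol in eight cases of ten; the barriers themselves move at least twice as far: 1.5 kcal/mol in the median against 0.3 kcal/mol; what is counted is what the change of medium does to a pair's gap, not the error of the continuum model.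

This pair's gap moves by 0.1 kcal/mol, within the allowance of 0.6 kcal/mol; the pair's order holds: the formyl member has the lower barrier in the gas phase and in the conductor-like model of toluene.

How often such an estimate holds was counted on some computed cases of the class; for further cases it may hold less often.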